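How far along its path does the saddle point of `CC[N+:4](=[CH2:6])[O-:8].CS(=O)(=O)[C:5]#[N:2]>>CC[N:4]1[CH2:6][N:2]=[C:5](S(C)(=O)=O)[O:8]1` lie, and where does that stand among steps of its class?

Start with the bonds that have to be made and broken. Two bonds form, C6-N2 and O8-C5, and no bond breaks as drawn. C6-N4 drops to a single bond. N2-C5 is drawn as a triple bond on the left of the arrow and as a double bond on the right. As drawn, from left to right, this step is a 1,3-dipolar cycloaddition of a nitrone to a nitrile.

Now take the two molecules in turn. The nitrone has three reacting atoms in a row: C6, N4 and O8. C6 is a methylene end: it carries two hydrogens, and its one other neighbour is N4, joined to it by the double bond. N4 bears an ethyl group, attached through the methylene carbon of that group, and has the formal positive charge. O8 is bonded to N4 alone and has the formal negative charge.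

The nitrile brings two reacting atoms, C5 and N2. N2 is the terminal atom of the cyano group and bears no substituent. C5 is bonded to the sulfur of a methylsulfonyl group. That sulfur also carries a methyl group and two oxygens, each drawn with a double bond.

Next, trace these atoms into the product. C6 is now a methylene group between N4 and N2. O8 is bonded to both N4 and C5. C5 has O8 and N2 as ring neighbours and keeps the methylsulfonyl group. N4 keeps the ethyl group, and the product as drawn has no formal charges. Going round the five-membered ring of the product, the atoms are N4, C6, N2, C5 and O8. The ethyl group stands on the ring nitrogen N4, and the methylsulfonyl group stands on the ring carbon C5, between O8 and N2. C6 and N2 carry no substituent beyond the ring, apart from the two hydrogens on C6. At the saddle point the reacting atoms form a ring of five atoms.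

How far a bond has come means the share that it has made of its change in Wiberg bond order between the path's two ends; energies are electronic, at B3LYP-D3(BJ)/def2-SVP, in the gas phase, counted from the complex of the two partners. 12.7 kcal/mol up to the saddle point, -18.7 kcal/mol from end to end of the path. The saddle point in numbers: C6-N2 2.11 Å (bond order 0.36) and O8-C5 1.78 Å (bond order 0.50). On the mean the two forming bonds have come 40% of their way at the saddle point; the 57 steps of its class computed alike show a median of 40%, eight of ten between 36% and 42%: this step lies inside that span. Halved at the median of their reaction energies, -16.6 kcal/mol, these steps show a median of 39% at the saddle points of the more downhill half and of 41% in the other half: in this class the bonds have come less far at the saddle points of the more downhill steps; this step is of the more downhill half. Beside two other classes computed alike, from the most downhill on, each with its median reaction energy and the median of how far the bonds have come at its saddle points: a Curtius rearrangement, 222 steps: -47.6 kcal/mol, 34%; this step's class, 57 steps: -16.6 kcal/mol, 40%; a [3,3]-sigmatropic shift of an allylic azide (Winstein rearrangement), 47 steps: +3.7 kcal/mol, 53%. Within 4 points of the median of this step's class: there lie eight of ten or more of its steps, and so much a next step of the class has to allow for; less far the more downhill that next step is. At the more reliable ωB97M-V/def2-TZVP the median reaction energy for the Curtius rearrangement would be about -56 kcal/mol in place of -47.6 kcal/mol.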